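An imidazole ring shares an edge with a pyridazine ring, and a benzene ring hangs from the pyridazine ring by a single bond: `c12c[c:1]([CH3:6])[c:3]([n:5]n1c(C)nc2C(CC)CC)-[c:4]1[c:9]([CH3:2])cc(c[cH:7]1)OC`. The motion is a biaryl-type turn through the plane. The axis of that turn is the bond C4-C3, with C4 belonging to the benzene ring and C3 to the pyridazine ring. A neural network potential named OrbMol v2 supplied the energies and structures. The pyridazine ring holds its nitrogens side by side, with N5 bonded to C3 and its partner shared with the imidazole ring at the fusion. The imidazole ring carries a methyl group on the carbon between its nitrogens and a branched pentyl group, held through its central carbon, on the carbon beside the fusion. The benzene ring carries a methoxy group on the carbon opposite C4. These groups lie away from the axis and ride along with their rings, and the atoms that matter flank the axis. Around C4-C3, C7 bears a hydrogen, C9 bears a methyl group, N5 is bare and C1 bears a methyl group. The drawing gives these neighbours and leaves the motion open. Which edge of the benzene ring meets which edge of the pyridazine ring during the turn? Going through the plane brings C9 past N5 and C7 past C1. How far do the rings stand from the plane at each point, how tight do the contacts become on each edge, and how does the axis respond? At the start the twist of one ring against the other is about 70°, at the saddle point 0°, at the end about 70°. At the saddle point the torsion angle C9-C4-C3-C1 comes to 180°. The named hydrogens H2 and H6 each belong to a methyl group, and H7 sits directly on C7. Where C9 passes N5, H2···N5 closes to 2.46 Å at the saddle point. On the edge where C7 faces C1, the closest contact at the transition state is H7···H6 at 1.94 Å. C4-C3 is 1.49 Å at the start, 1.50 Å in the transition state and 1.49 Å at the end. At the saddle point the angle C9-C4-C3 comes to 123°; it is 121° at the start and 121° at the end. The potential approximates ωB97M-V in def2-TZVPD. What does the passage through the plane cost, and how do the start and the end compare in energy? Energies are gas-phase electronic energy, counted from the first minimum. The path runs over a saddle point 10.3 kcal/mol above the start. The barrier comes from one initial conformer. End minus start comes to 0.1 kcal/mol, and the two count as level. A second flat form, C9 beside C1, was left out.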